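Let us put `O[C:6](C[CH:3]([NH2:2])[CH3:1])=[O:4]` on the board and read off what sits where. C3 carries three things that matter to us: the methyl carbon C1, the amino nitrogen N2 with its hydrogen H2, and a methylene group that links C3 to the carboxyl carbon C6. C6 bears a hydroxyl group and the carbonyl oxygen O4. The product is `[H]/[N:2]=[CH:3]/C[C:6](O)([OH:4])[CH3:1]`. Comparing the two drawings, C1-C3 breaks and C6-C1 forms, so the methyl group moves from one side of the methylene bridge to the other. N2-H2 breaks and O4-H2 forms, so the hydrogen crosses from nitrogen to oxygen. C3-N2 rises to a double bond, and C6-O4 drops to a single bond. The reacting atoms C1, C3, N2, H2, O4 and C6 close a ring of six atoms at the transition state.

What would we expect without any number? The forecaster pictured the nitrogen lone pair pushing the methyl group off C3 toward the carboxyl carbon. It reasoned that a migrating carbon could not keep good overlap with both ends at once, so the climb should be very costly. The forecaster thought that neither the methyl group nor the acid group would stabilise the migrating carbon. On the hydrogen, the forecaster reasoned that nitrogen would hold H2 until the imine had largely formed. It reasoned that O4 would become strongly basic only once the methyl group had bonded to C6, so the new carbon-carbon bond was expected to change ahead of the new oxygen-hydrogen bond. The hydrogen should then be relayed afterwards, which would give a path of two stages through a single saddle. With the methyl group expected midway between its two carbons, the forecaster judged that the saddle would be central.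

Now we walk along the path, and two conventions go up on the board beforehand. For the energies, unless something else is named, an energy here is an electronic energy at B3LYP-D3(BJ)/def2-SVP in the gas phase, and a barrier is counted from the minimum at the reactant end of the path. For the bonds, the bond orders are of Wiberg's kind, in the IAO basis and the charges are IAO charges.

We begin on the way up and look at the methyl carbon between C3 and C6, and at where H2 stands between N2 and O4: at 27% of the stretch of the path in which the bonds change the electronic energy at B3LYP-D3(BJ)/def2-SVP in the gas phase is 56.9 kcal/mol above the minimum at the reactant end of the path, with C6-C1 at 2.38 Å (bond order 0.07), O4-H2 at 1.85 Å (0.06), C1-C3 at 2.17 Å (0.69), N2-H2 at 1.02 Å (0.84).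

Where does the top of the path lie? The calculation says that the transition state comes at 60% of the stretch of the path in which the bonds change. The height we find there is a barrier of 78.7 kcal/mol in electronic energy above the minimum at the reactant end of the path at B3LYP-D3(BJ)/def2-SVP in the gas phase. On the same geometries, the second level gives a barrier of 83.2 kcal/mol in electronic energy above the minimum at the reactant end of the path at ωB97M-V/def2-TZVP//B3LYP-D3(BJ)/def2-SVP in the gas phase. On the height, then: the blind forecast of 70.0 kcal/mol for the barrier in electronic energy above the minimum at the reactant end of the path at B3LYP-D3(BJ)/def2-SVP in the gas phase came out 8.7 kcal/mol too low. On the place of the saddle: the blind forecast that the transition state would be central holds: judged by how far the bond changes have come, the transition state is central.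

What do the four bonds look like relative to one another at that saddle? For the two carbon-carbon bonds, at the transition state, C1-C3 is further along than C6-C1. For the hydrogen, at the transition state, N2-H2 and O4-H2 are about equally far along.

Next we go to the product end of the stretch and look at the same four distances again, with an eye on which atom now holds H2: at 98% of the stretch of the path in which the bonds change the electronic energy at B3LYP-D3(BJ)/def2-SVP in the gas phase is 39.0 kcal/mol above the minimum at the reactant end of the path, with C6-C1 at 1.67 Å (bond order 0.92), O4-H2 at 1.00 Å (0.71), C1-C3 at 2.59 Å (0.01), N2-H2 at 1.66 Å (0.16).

Do the bonds change one after the other over the whole path? The calculation tells us that along the path O4-H2 lags behind C1-C3, and that along the path N2-H2 and O4-H2 change together. On the sequence the forecaster committed to: the blind forecast that C6-C1 would change before O4-H2 along the path stays open: the calculation does not settle it. On the number of stages: the forecast that the path would run in two stages does not hold: the path runs in one stage.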